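Before trusting any number, what can the drawn structures themselves tell us? The dipole `C/[N+:4]([CH2-:7])=[CH:2]/C` has a methyl group on N4, a methyl group on its end carbon C2, and only hydrogens on its other end carbon C7. The alkene `C/[CH:8]=[CH:6]\CO` is drawn cis, with a methyl group on C8 and a hydroxymethyl group on C6. The product of every path has a ring of five atoms: N4, C2, C7 and the two alkene carbons.

What, then, separates the paths? As a reaction, path 1 runs `C/[N+:4]([CH2-:7])=[CH:2]/C.C/[CH:8]=[CH:6]\CO>>C[N:4]1[CH2:7][C@H:6](CO)[C@H:8](C)[C@H:2]1C`. In it C2-C8 forms and C7-C6 forms, and its transition state is endo, with methyl as the reference group. Path 2 makes those two bonds through an exo transition state. Path 3 and path 4 pair the ends the other way round: C2-C6 forms and C7-C8 forms. Path 3 is endo and path 4 is exo. The fork has two parts: which ends pair, and which shape.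

What might the structures alone suggest? The forecaster reasoned that C2 would do best beside the methyl-bearing C8 and that the hydroxymethyl-bearing C6 would meet the bare C7. The forecaster thought that this pairing would put path 1 and path 2 below path 3 and path 4. It reasoned that the hydroxyl group would reach the ends of the dipole only in the endo arrangement. The forecaster judged that this contact would count for more than the pairing. Each endo path should then lie below its exo partner. The forecaster expected that path 1 would have the lowest barrier, path 3 the next, path 2 the next and path 4 the highest.

Now the barriers. Unless the sentence names something else, read every energy as electronic energy at ωB97M-V/def2-TZVP on geometries from B3LYP-D3(BJ)/def2-SVP in the gas phase and every barrier as measured from the separated molecules. The blind forecast that the barriers would rise in the order path 1, path 3, path 2 and path 4 does not hold: in rising order of the barrier in electronic energy above the separated molecules at ωB97M-V/def2-TZVP//B3LYP-D3(BJ)/def2-SVP in the gas phase: path 4, 0.5 kcal/mol, and path 2, 1.0 kcal/mol, and path 1, 1.2 kcal/mol, about the same; path 3, 2.3 kcal/mol.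

What has to be known next is how each path reaches its transition state. By bond order is meant the Wiberg bond order in the IAO basis, at B3LYP-D3(BJ)/def2-SVP. Path 1 is the place to start: C2-C8 at the transition state of path 1, 2.24 Å, is shorter than C7-C6, 2.64 Å, and on average the two forming bonds stand at 30% of their change in bond order at the transition state of path 1. With the exo shape on this pairing, C2-C8 at the transition state of path 2, 2.35 Å, is shorter than C7-C6, 2.52 Å, and on average the two forming bonds stand at 30% of their change in bond order at the transition state of path 2. The other pairing needs the same check. In path 4, C2-C6 at the transition state of path 4, 2.58 Å, is longer than C7-C8, 2.33 Å, and on average the two forming bonds stand at 29% of their change in bond order at the transition state of path 4. In path 3, C2-C6 at the transition state of path 3, 2.63 Å, is longer than C7-C8, 2.25 Å, and on average the two forming bonds stand at 30% of their change in bond order at the transition state of path 3. Where on the path do these saddle points stand? The transition state is early in all four paths.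

Can path 2 and path 4 be told apart? The barrier in electronic energy above the separated molecules at ωB97M-V/def2-TZVP//B3LYP-D3(BJ)/def2-SVP in the gas phase of path 4 and that of path 2 lie 0.5 kcal/mol apart, which counts as about the same. Path 4 and path 2 lie too close to name a winner. And path 1 beside path 4? The barrier in electronic energy above the separated molecules at ωB97M-V/def2-TZVP//B3LYP-D3(BJ)/def2-SVP in the gas phase of path 4 and that of path 1 lie 0.7 kcal/mol apart, which counts as about the same. And path 3 beside path 4? The barrier in electronic energy above the separated molecules at ωB97M-V/def2-TZVP//B3LYP-D3(BJ)/def2-SVP in the gas phase of path 4 lies 1.8 kcal/mol below that of path 3.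

How evenly do the two new bonds form at each transition state? In rising order of the synchronicity at the transition state: path 3, 0.85, and path 1, 0.87, and path 4, 0.90, about the same; path 2, 0.97. For the pair with the top value, C2-C8 and C7-C6 are about equally far along at the transition state of path 2.

What of the product side of each path? Path 1 comes to a reaction energy of -72.9 kcal/mol in electronic energy between the separate, relaxed molecules of the two sides at ωB97M-V/def2-TZVP//B3LYP-D3(BJ)/def2-SVP in the gas phase on path 1. Path 2 comes to a reaction energy of -75.7 kcal/mol in electronic energy between the separate, relaxed molecules of the two sides at ωB97M-V/def2-TZVP//B3LYP-D3(BJ)/def2-SVP in the gas phase on path 2. Path 4 comes to a reaction energy of -76.2 kcal/mol in electronic energy between the separate, relaxed molecules of the two sides at ωB97M-V/def2-TZVP//B3LYP-D3(BJ)/def2-SVP in the gas phase on path 4. Path 3 comes to a reaction energy of -74.9 kcal/mol in electronic energy between the separate, relaxed molecules of the two sides at ωB97M-V/def2-TZVP//B3LYP-D3(BJ)/def2-SVP in the gas phase on path 3.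

A sceptic also asks what the method behind the geometries gives for the barriers. Path 1 has a barrier of -3.0 kcal/mol in electronic energy above the separated molecules at B3LYP-D3(BJ)/def2-SVP in the gas phase on path 1. Path 2 has a barrier of -1.8 kcal/mol in electronic energy above the separated molecules at B3LYP-D3(BJ)/def2-SVP in the gas phase on path 2. Path 4 has a barrier of -2.7 kcal/mol in electronic energy above the separated molecules at B3LYP-D3(BJ)/def2-SVP in the gas phase on path 4. Path 3 has a barrier of -2.2 kcal/mol in electronic energy above the separated molecules at B3LYP-D3(BJ)/def2-SVP in the gas phase on path 3.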